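`CC(=O)c1ccc([C:3]2=[C:1](Cl)[C:4](=[O:5])[C:6](=[O:2])[O:8]2)cc1>>CC(=O)c1ccc([C:3]([C:1](Cl)=[C:4]=[O:5])=[O:8])cc1.[C-:6]#[O+:2]`

`FC(F)(F)O[C:3]1=[C:1](Cl)[C:4](=[O:5])[C:6](=[O:2])[O:8]1>>[O+:2]#[C-:6].FC(F)(F)O[C:3](=[O:8])[C:1](Cl)=[C:4]=[O:5]`

As drawn, from left to right, either reaction is a loss of carbon monoxide from a furan-2,3-dione to an alpha-oxoketene.

The 4-acetylphenyl member and the trifluoromethoxy member share the same five-membered ring, made up of C3, C1, C4, C6 and O8. C1 carries a chlorine and is double-bonded to C3. C4 and C6 are adjacent carbonyl carbons, holding O5 and O2. O8 is the ring oxygen, bridging C6 and C3.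

The same change happens in each member. Two bonds break, O8-C6 and C6-C4, and both are at C6. No new bond forms between atoms that were apart. C6 leaves with O2 as carbon monoxide, with C6-O2 rising to a triple bond, and the ring is open. In the remaining chain, O8-C3 rises to a double bond, C1-C3 drops to a single bond and C4-C1 rises to a double bond. C3 is now a carbonyl carbon holding O8, while C1, with its chlorine, forms the ketene unit with C4 and O5. This chain is the second product, alongside carbon monoxide.

One group differs, and it sits on C3. In the 4-acetylphenyl member, C3 bears a benzene ring with an acetyl group at the opposite ring position. In the trifluoromethoxy member, C3 bears an oxygen that carries a trifluoromethyl group. Neither breaking bond touches C3, but it stands next to O8, one end of the O8-C6 bond.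

At 1.0 kcal/mol or less a gap counts as too close to call; one set of geometries, from B3LYP-D3(BJ)/def2-SVP, serves both levels; the zero of both barriers is the reactant at its lowest located minimum; the numbers compared are electronic energies in the gas phase.

At M06-2X/def2-TZVP one finds a barrier of 34.4 kcal/mol for the 4-acetylphenyl member and of 18.1 kcal/mol for the trifluoromethoxy member: the trifluoromethoxy member has the lower one, by 16.3 kcal/mol.

At ωB97M-V/def2-TZVP the barrier is 32.6 kcal/mol for the 4-acetylphenyl member and 17.3 kcal/mol for the trifluoromethoxy member: the trifluoromethoxy member has the lower one, by 15.3 kcal/mol.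

The change from M06-2X/def2-TZVP to ωB97M-V/def2-TZVP moves the 4-acetylphenyl member's barrier by -1.8 kcal/mol and the trifluoromethoxy member's by -0.8 kcal/mol: the gap (the trifluoromethoxy member's barrier less the 4-acetylphenyl member's) goes from -16.3 kcal/mol to -15.3 kcal/mol and so moves by 1.0 kcal/mol.

With 345 pairs of 238 reactions of this class counted, the same change of level moves a barrier by 1.2 kcal/mol in the median and a pair's gap by 0.2 kcal/mol, sizes without sign; eight of ten gaps move by 0.6 kcal/mol or less; the order that is called at M06-2X/def2-TZVP, in 196 pairs, stands at ωB97M-V/def2-TZVP in 186, is turned round in none and is too close to call in 10; this pair is among those counted.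

As for a further pair of this class, the estimate of the gap at ωB97M-V/def2-TZVP is the gap at M06-2X/def2-TZVP, to within 0.6 kcal/mol in eight cases of ten; a single barrier is another matter: its median move, 1.2 kcal/mol, is at least twice the gap's, 0.2 kcal/mol; what is counted is how the change of level carries through a pair, not the error of either level.

This pair's gap moves by 1.0 kcal/mol, beyond the 0.6 kcal/mol that eight of ten keep; the pair's order holds: the trifluoromethoxy member has the lower barrier at M06-2X/def2-TZVP and at ωB97M-V/def2-TZVP.

How often such an estimate holds was counted on some computed cases of the class; for further cases it may hold less often.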